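The bonds to make and break go by the atom labels of `CCOC(=O)N1C[C:3](=[O+:6][O-:2])C1.C[SH:5]>>CCOC(=O)N1C[C:3]([O:6][OH:2])([S:5]C)C1`.

The step drawn here, read from left to right, is an addition of the S-H bond of a single thiol molecule across a carbonyl oxide, computed in the gas phase.

C3-S5 and O2-H5 are the two new bonds on the product side, and S5-H5 is the one that breaks. H5 passes from S5 to O2. Two molecules stand on the left. One of them, `CCOC(=O)N1C[C:3](=[O+:6][O-:2])C1`, is built on a four-membered ring of one nitrogen and three carbons. The ring nitrogen carries an ethoxycarbonyl group, and C3 is the ring carbon bonded to the two methylene carbons. C3 is double-bonded to O6, which has a positive formal charge, and O6 is bonded to O2, which has a negative formal charge. The other molecule, `C[SH:5]`, is methanethiol, with a methyl group and H5 on S5. One neutral molecule stands on the right, `CCOC(=O)N1C[C:3]([O:6][OH:2])([S:5]C)C1`, and neither formal charge remains in it. C3-O6 drops to a single bond. S5 now has two carbon neighbours, C3 and the methyl carbon. O6, O2 and H5 make up a hydroperoxy group on C3, and S5 with its methyl group makes up a methylthio group on that same carbon.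

The two levels differ in how the energy is computed, not in the structures: the geometries are those of B3LYP-D3(BJ)/def2-SVP; by reaction energy is meant the difference between the separate, relaxed molecules of the two sides; electronic energies in the gas phase are used throughout. This step's reaction energy reads -46.9 kcal/mol at B3LYP/def2-SVP and -53.5 kcal/mol at B3LYP-D3(BJ)/def2-SVP: the reaction energy shifts by -6.6 kcal/mol. Among the 92 steps counted for this class, the shift has a median of -8.5 kcal/mol, eight of ten from -9.9 kcal/mol to -7.4 kcal/mol; this step is among those counted and lies over that span. For a further step of this class, its reaction energy at B3LYP/def2-SVP less 8.5 kcal/mol stands for the one at B3LYP-D3(BJ)/def2-SVP, with a margin of 1.4 kcal/mol (how far that span reaches from its median); the margin tells how well the one level can stand in for the other in this class, not how accurate either is. This step by the rule: -46.9 kcal/mol less 8.5 kcal/mol comes to -55.4 kcal/mol, against -53.5 kcal/mol at B3LYP-D3(BJ)/def2-SVP, 1.9 kcal/mol away, outside the margin; the rule aside, 6.6 kcal/mol separates the value at B3LYP/def2-SVP from the value at B3LYP-D3(BJ)/def2-SVP.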